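Let us put on the board what the forecaster could see: the two reactants `C=[CH:4][CH:5](C)[C:1](C)=[O:9]` and `N[OH:2]`, the single product `C=[CH:4][C:1](C)([OH:9])[CH:5](C)[O:2]N`, and the list of bonds that change. What it could not see is any number from the calculation.

We read the drawings ourselves. In the reactant C5 carries the vinyl carbon C4, a methyl group and the carbonyl carbon C1. In the product C4 sits on C1. So C5-C4 breaks and C1-C4 forms. The hydroxylamine oxygen goes onto the vacated carbon: C5-O2 forms. The hydrogen changes oxygens: H2-O2 breaks and O9-H2 forms. The reacting atoms make a ring of six at the saddle point.

Now the forecast. The forecaster pictured a shift of the vinyl carbon coupled to capture of C5 by O2 and to a proton transfer onto O9. It reasoned that nothing in the neutral reactants would drive this, with an ordinary ketone and a weak oxygen nucleophile. The forecaster thought the methyl groups might help by stabilising positive charge on C5 and C1, and that a vinyl group should migrate more readily than an alkyl group. Even so, it expected a very high barrier, since a carbon-carbon bond and an oxygen-hydrogen bond would have to break at once. The forecaster judged the overall change to be roughly thermoneutral, so it expected a central transition state. For the two forming heavy-atom bonds it expected C1-C4 to be long and C5-O2 to be a little shorter.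

We turn to the saddle point itself. The geometry shows 1.64 Å for C1-C4 and 2.40 Å for C5-O2 and 1.48 Å for O9-H2 and 2.05 Å for C5-C4 and 1.05 Å for H2-O2 at the transition state. A word on definitions: charges are IAO charges and bond orders are Wiberg bond orders in the IAO basis, at B3LYP-D3(BJ)/def2-SVP on the data set's geometries. For the migrating carbon, the calculation gives a bond order of 0.72 for C1-C4 at the transition state and a bond order of 0.31 for C5-C4. On these two bonds: at the transition state, C1-C4 and C5-C4 are about equally far along. For the incoming oxygen we find that C5-O2 has made 18% of its change in bond order at the transition state. Set against the new carbon-carbon bond: at the transition state, C1-C4 is further along than C5-O2. For the hydrogen, O9-H2 has made 30% of its change in bond order at the transition state, and H2-O2 has made 30% of its change in bond order. Over all five bonds, the several forming and breaking bonds have made 44% of their change in bond order on average.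

Next the energies, and here we need a convention: unless something else is named, an energy here is an electronic energy at B3LYP-D3/TZVP in the gas phase, and a barrier is counted from the separate reactants, each as the data set optimised it on its own. The RGD1 data set reports no path followed from this saddle point at a DFT level; it assigned the saddle point to this reaction with a trained classifier; the energies, at B3LYP-D3/TZVP, are the set's own, and the bond orders and charges are ours, at B3LYP-D3(BJ)/def2-SVP on the set's geometries. The calculation gives a barrier of 60.3 kcal/mol in electronic energy at B3LYP-D3/TZVP in the gas phase (above the separate reactants, each as the data set optimised it on its own). Between the two sides it gives a 0.2 kcal/mol reaction energy in electronic energy at B3LYP-D3/TZVP in the gas phase (between the molecules of the two sides, each as the data set optimised it on its own). For the way back it gives a reverse barrier of 60.0 kcal/mol in electronic energy at B3LYP-D3/TZVP in the gas phase (above the product as the data set optimised it on its own).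

Now the verdicts, item by item. On the barrier: the blind forecast of 56.0 kcal/mol for the barrier in electronic energy at B3LYP-D3/TZVP in the gas phase (above the separate reactants, each as the data set optimised it on its own) came out 4.3 kcal/mol too low. On the new carbon-carbon bond: the blind forecast of 2.15 Å for C1-C4 at the transition state came out 0.51 Å too long. On the new carbon-oxygen bond: the forecast of 2.05 Å for C5-O2 came out 0.35 Å too short. On the position of the transition state: the blind forecast that the transition state would be central holds: this is a central transition state.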